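Which bonds change when this molecule comes apart, and what are the two molecules it leaves?

Start with the groups at the reacting atoms in the drawing: `CC(=O)N[CH2:8][CH2:7][N+:5](C)(C)[O-:3]>>CC(=O)N[CH:8]=[CH2:7].C[N:5](C)[OH:3]`. As drawn, from left to right, this step is a Cope elimination.

The reactant, `CC(=O)N[CH2:8][CH2:7][N+:5](C)(C)[O-:3]`, is an amine oxide. Its reacting atoms lie along one short chain. C7 carries the cationic nitrogen N5, and N5 carries O3, the oxygen with the formal negative charge, as well as two methyl groups. C8 stands next to C7 and carries the nitrogen of an acetamide group, along with the hydrogen H8. Read along the chain and you pass H8, C8, C7, N5 and O3, in that order, with the hydrogen at one end and the oxygen at the other.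

The product side holds two separate molecules. `[CH2:7]=[CH:8]NC(C)=O` is a vinyl amide, with the acetamide group on C8 and a bare methylene end at C7. `C[N:5](C)[OH:3]` is dimethylhydroxylamine, a neutral molecule in which N5 and O3 carry no formal charge.

New on the product side is H8-O3, the bond between the hydrogen and the oxygen. Gone are H8-C8, the bond from that hydrogen to its carbon, and C7-N5, the bond that joined the chain to the cationic nitrogen. C8-C7 rises to a double bond.

Throughout this class one molecule becomes two; a single level serves throughout, B3LYP-D3(BJ)/def2-SVP in the gas phase, for geometries and harmonic frequencies too; the two reaction energies told here are taken between the separate, relaxed molecules of the two sides, as the product side's energy less the reactant side's. The electronic reaction energy of this step, 8.2 kcal/mol, becomes 4.1 kcal/mol with zero-point energy: the correction amounts to -4.1 kcal/mol. Every vibration keeps some energy even at absolute zero, its zero-point energy; two molecules made from one have fewer vibrations together than the one had. Across all classes, over 8,144 computed steps in which one molecule becomes two (none larger than 24 non-hydrogen atoms), the corrections have their median at -3.8 kcal/mol; -5.0 kcal/mol to -2.4 kcal/mol holds four in five; for a step whose class is not counted, that gives: electronic reaction energy less 3.8 kcal/mol, margin 1.4 kcal/mol. Counting this class alone, 66 steps give a median correction of -4.0 kcal/mol, four in five between -4.3 kcal/mol and -3.6 kcal/mol; this step's own correction lies inside that range. Knowing the class sharpens the estimate: take 4.0 kcal/mol off the electronic reaction energy of a further step to reach the one with zero-point energy, margin 0.4 kcal/mol, that range's farthest reach from its median; the two margins come from how far the corrections scatter; the error of the level itself is in neither. This step by the coarser rule: 4.4 kcal/mol, against 4.1 kcal/mol from the calculation, a gap of 0.3 kcal/mol, inside that rule's margin of 1.4 kcal/mol. With the class's median instead, 8.2 kcal/mol less 4.0 kcal/mol makes 4.2 kcal/mol, 0.1 kcal/mol away from the computed 4.1 kcal/mol, inside the class's margin of 0.4 kcal/mol; on this step the class's rule is the closer of the two.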